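Start with the drawing. The diene `[CH2:2]=[CH:3]/[CH:1]=[CH:8]/SC` carries a methylthio group on C8, and the diene `[CH2:2]=[CH:3]/[CH:1]=[CH:8]/Cl` carries a chlorine on C8. Both members share the aldehyde partner `C/C=C/C=O`. The methylthio reaction as drawn is `CS/[CH:8]=[CH:1]/[CH:3]=[CH2:2].C/[CH:6]=[CH:4]/C=O>>CS[C@H:8]1[CH:1]=[CH:3][CH2:2][C@@H:6](C)[C@@H:4]1C=O`. C4 bears the formyl group, C6 bears the methyl group, and C2 is a bare methylene end. The drawing joins C2 to C6 and C8 to C4, so two bonds form and a ring of six atoms closes. Along the way C3-C1 rises to a double bond, while C2-C3, C1-C8 and C6-C4 each drop to a single bond. The group that varies sits directly on C8, an atom that gains a bond, and C8 bonds to the carbon with the formyl group.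

The forecaster reasoned that chlorine would be a weak donor that drains the diene. It expected the diffuse sulfur lone pair to make the methylthio group a clearly better donor. That donation should lift the occupied orbital of the diene and make C2 a stronger attacker on C6. The forecaster judged that the methylthio group would take up more room than chlorine beside C4. That cost was expected to stay short of cancelling the gain from sulfur. The forecaster concluded that the methylthio member would have the lower barrier.

Unless something else is named, barriers are counted from the separated molecules and given in electronic energy, in the gas phase, at ωB97M-V/def2-TZVP//B3LYP-D3(BJ)/def2-SVP. The blind forecast that the methylthio member would have the lower barrier holds: the barrier in electronic energy above the separated molecules at ωB97M-V/def2-TZVP//B3LYP-D3(BJ)/def2-SVP in the gas phase for the methylthio member, 17.2 kcal/mol, is lower than that for the chloro member, 19.0 kcal/mol. With the group on C8 as the one change, the barrier in electronic energy above the separated molecules at ωB97M-V/def2-TZVP//B3LYP-D3(BJ)/def2-SVP in the gas phase of the methylthio member lies 1.8 kcal/mol below that of the chloro member. As to the size of that gap, the blind forecast of 3.0 kcal/mol for the gap by which the methylthio member would lie below the other, both barriers taken in electronic energy above the separated molecules at ωB97M-V/def2-TZVP//B3LYP-D3(BJ)/def2-SVP in the gas phase, came out 1.2 kcal/mol too large, which counts as a hit.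

Now the two transition states, both exo, each with a ring of six reacting atoms. By bond order is meant the Wiberg bond order in the IAO basis, at B3LYP-D3(BJ)/def2-SVP. The bond to ask about is C8-C4, which closes on the carbon carrying the varied group. The share of its change in bond order that C8-C4 has made at the transition state of the methylthio member, 18%, is smaller than that at the transition state of the chloro member, 25%. At the transition state of the methylthio member, C8-C4 is less advanced than C2-C6, and at the transition state of the chloro member, C8-C4 is less advanced than C2-C6. Turning then to C2-C6, the two members are about the same in the mean share of their change in bond order that the two forming bonds have made and the share of its change in bond order that C2-C6 has made, all at the transition state. On how evenly the two forming bonds move, the synchronicity at the transition state of the chloro member, 0.69, is larger than that at the transition state of the methylthio member, 0.52. The transition state is early in both members. At the product end, the reaction energy in electronic energy between the separate, relaxed molecules of the two sides at ωB97M-V/def2-TZVP//B3LYP-D3(BJ)/def2-SVP in the gas phase for the chloro member, -41.7 kcal/mol, is lower than that for the methylthio member, -40.0 kcal/mol. For the level of the geometries, the barrier in electronic energy above the separated molecules at B3LYP-D3(BJ)/def2-SVP in the gas phase for the methylthio member, 9.1 kcal/mol, is lower than that for the chloro member, 11.6 kcal/mol.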